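Student: What happens along the path of `CC[C:4]#[C:3][C:2](C)(C)[O:9][S:8]C>>CC[C:4](=[C:3]=[C:2](C)C)[S@:8](C)=[O:9]`, and how high is its barrier?

Tutor: Let us start with what the drawing shows. C2 carries two methyl groups and is bonded to O9 and to C3. O9 is bonded to S8, and S8 carries one methyl group. C3 is joined to C4 by a triple bond, and C4 carries an ethyl group. On the right, S8 sits on C4 and keeps its methyl group, O9 is doubly bonded to S8, and C4, C3 and C2 form an allene. So C4-S8 forms and C2-O9 breaks, O9-S8 rises to a double bond, C3-C4 drops from a triple to a double bond, and C3-C2 gains double-bond character. At the transition state the reacting atoms form a ring of five atoms. As drawn, from left to right, this step is a [2,3]-sigmatropic rearrangement of a propargylic sulfenate to an allenyl sulfoxide.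

From the structures one would expect a single cyclic transition state with no intermediate. The forecaster reasoned that the exchange of bonds would favour the product strongly, so the transition state should come early. It thought that the tertiary carbon C2 would ionise easily, and it expected the alkyne carbon C4 to be a reluctant partner for sulfur. So C2-O9 should change before C4-S8. It expected the tertiary centre and the sulfur to lower the barrier.

Now we can walk along the path. Energies are given in electronic energy at B3LYP-D3(BJ)/def2-SVP in the gas phase and a barrier is counted from the minimum at the reactant end of the path, unless something else is named, and the charges are IAO charges and the bond orders are of Wiberg's kind, in the IAO basis. Watch C4-S8 and C2-O9: once 2% of the stretch of the path in which the bonds change lies behind, the electronic energy at B3LYP-D3(BJ)/def2-SVP in the gas phase has come to 8.6 kcal/mol above the minimum at the reactant end of the path; C4-S8 measures 2.87 Å (bond order 0.03), C2-O9 measures 1.50 Å (0.84).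

Where does the transition state lie? The transition state comes at 45% of the stretch of the path in which the bonds change. The blind forecast that the transition state would be early does not hold: early or late is judged here by the bond orders: on average the two forming and breaking bonds have come 52% of their way at the transition state (early under 40%, late over 60%), which makes it central; the place on the way, in per cent of the stretch, is a second measure. As for the sequence of the bonds, the blind forecast that C2-O9 would change before C4-S8 along the path stays open: the calculation does not settle it.

How high is the barrier? The calculation gives a 21.9 kcal/mol barrier in electronic energy above the minimum at the reactant end of the path at ωB97M-V/def2-TZVP//B3LYP-D3(BJ)/def2-SVP in the gas phase. Beside it stands a 19.1 kcal/mol barrier in electronic energy above the minimum at the reactant end of the path at B3LYP-D3(BJ)/def2-SVP in the gas phase. The blind forecast of 18.0 kcal/mol for the barrier in electronic energy above the minimum at the reactant end of the path at B3LYP-D3(BJ)/def2-SVP in the gas phase lies 1.1 kcal/mol under the calculated value and counts as a hit.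

Turning to the shape of the path, the blind forecast that the path would run in one stage holds: the path has a single stage.

Return now to C4-S8 and C2-O9: once 100% of the stretch of the path in which the bonds change lies behind, the electronic energy at B3LYP-D3(BJ)/def2-SVP in the gas phase has come to 10.5 kcal/mol above the minimum at the reactant end of the path; C4-S8 measures 1.91 Å (bond order 0.73), C2-O9 measures 2.65 Å (0.05). At 100% of that stretch the path is not yet at its end: the energy there lies 2.6 kcal/mol above the minimum at the product end of the path. The step comes with a 7.9 kcal/mol reaction energy in electronic energy between the minima at the two ends of the path at B3LYP-D3(BJ)/def2-SVP in the gas phase. At this level, the forecaster's guess that the product would be strongly favoured does not hold. The def2-SVP basis is too small for the bonds of oxidised sulfur. This step's reaction energy is better taken from ωB97M-V/def2-TZVP, which on the same geometries gives +0.4 kcal/mol.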